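Read from the labels, `Clc1c[c:4]([N:5]=[N+:8]=[N-:7])[n:2]cn1>>Clc1c[c:4]2[n:5][n:8][n:7][n:2]2cn1` asks for one new bond, N2-N7, and for none to be broken. The step drawn here, read from left to right, is an azide-tetrazole ring closure. The reactant `[N-:7]=[N+:8]=[N:5][c:4]1cc(Cl)nc[n:2]1` is a pyrimidine ring that carries a chlorine atom on one carbon and an azido group on C4. In that chain, N5 is bonded to C4, N8 is the central atom with a formal positive charge, and N7 is the terminal atom with a formal negative charge. N2 is a ring nitrogen bonded directly to C4, with two ring neighbours and no substituent. The product `Clc1c[c:4]2[n:5][n:8][n:7][n:2]2cn1` is a fused bicycle with no formal charges. Its new five-membered ring consists of C4, N5, N8, N7 and N2, one carbon and four nitrogens, and it shares C4 and N2 with the six-membered ring. N2 carries three bonds in the product. C4-N5, a single bond in the reactant, gains double-bond character. N8-N7, drawn double in the reactant, is a ring bond in the product. The energies are electronic, in the gas phase; both levels are run on one set of geometries, from B3LYP-D3(BJ)/def2-SVP; a reaction energy is the difference between the reactant and the product, each at its lowest located minimum. This step's reaction energy is 6.4 kcal/mol at B3LYP-D3(BJ)/def2-SVP and 1.5 kcal/mol at ωB97M-V/def2-TZVP; that is a shift of -4.9 kcal/mol. Among the 401 steps counted for this class, the shift has its median at -5.7 kcal/mol; -6.2 kcal/mol to -5.1 kcal/mol holds eight of ten; this step, one of those counted, lies over that span. Given a further step of the class, the reaction energy at ωB97M-V/def2-TZVP is estimated as the one at B3LYP-D3(BJ)/def2-SVP less 5.7 kcal/mol, give or take 0.6 kcal/mol (how far the span above reaches from its median); such a margin covers the move from one level to the other and says nothing of the error left at the second. This step by the rule: 6.4 kcal/mol less 5.7 kcal/mol comes to 0.7 kcal/mol; the value computed at ωB97M-V/def2-TZVP is 1.5 kcal/mol; 0.8 kcal/mol apart, outside the margin.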